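Question: what barrier does the calculation give for this ring closure of an open chain, and what does that say for a next step of its kind?

In the drawn step `O/[CH:8]=[N:5]\[NH:7][CH:4]=[O:6]>>O[CH:8]1[O:6][CH:4]2[N:5]1[NH:7]2`, a hydroxyl group and one hydrogen sit on C8, and a formyl group, made up of C4, O6 and one hydrogen, sits on N7. The steps of one class all share one pattern of changing bonds between the same elements; in this step a carbon-nitrogen bond forms, a carbon-oxygen bond forms, a carbon-nitrogen double bond becomes a single bond and a carbon-oxygen double bond becomes a single bond; the members are steps that start from one molecule, taken from two public data sets and computed anew. For the class it counts which bonds change and which of them share an atom, nothing else in the molecule; no member has more than 8 non-hydrogen atoms.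

The reactant `[O:6]=[CH:4][NH:7]/[N:5]=[CH:8]\O` is a chain that runs C8, N5, N7, C4, O6, with a double bond at each end and one hydrogen on N7. C8 and O6 are the two ends of that chain, and C4 and N5 both stand next to N7. C4-N5 forms across N7, and C8-O6 forms between the chain ends. C4-O6 drops to a single bond, and C8-N5 drops to a single bond. The product `O[CH:8]1[O:6][CH:4]2[NH:7][N:5]12` holds two new rings that share C4-N5: a three-membered ring of C4, N5 and N7 and a four-membered ring of C8, O6, C4 and N5. C8 now bears the hydroxyl group, one hydrogen, O6 and N5; C4 bears one hydrogen, O6, N5 and N7; N5 has single bonds to C4, C8 and N7.

On geometries from B3LYP-D3(BJ)/def2-SVP throughout: electronic energies in the gas phase, with barriers from the minimum at the reactant end of the path. 78.5 kcal/mol at B3LYP-D3(BJ)/def2-SVP, 69.9 kcal/mol at ωB97M-V/def2-TZVP: this step's barrier moves by -8.6 kcal/mol between the two. For that change the class's median is -4.5 kcal/mol over 36 steps computed alike; eight of ten lie between -8.3 kcal/mol and -3.0 kcal/mol; this step lies under the lower end of that span. The rule to carry over to a next step of this class computed alike: barrier at B3LYP-D3(BJ)/def2-SVP plus the class's median gives the barrier at ωB97M-V/def2-TZVP, within 3.8 kcal/mol for eight of ten or more of the steps counted. This step's own two misses: 8.6 kcal/mol with nothing added, 4.1 kcal/mol with the median added (74.0 kcal/mol against 69.9 kcal/mol); the second is outside the allowance. The 36 steps counted include this step.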